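In `C[C@H:4]1[CH:7]=[C:9](C2OCCO2)[CH2:3][N:6]=[N:5]1>>C/[CH:4]=[CH:7]/[C:9](C1OCCO1)=[CH2:3].[N:6]#[N:5]` the bonds to be broken are C4-N5 and C3-N6, and the bonds to be made are the new pi bonds of C4-C7, C9-C3 and N6-N5. As drawn, from left to right, this step is a retro-Diels-Alder loss of dinitrogen from a 3,6-dihydropyridazine to a diene.

The reactant is a six-membered ring with two adjacent nitrogen atoms joined by a double bond and, across the ring from them, one carbon-carbon double bond. Reading round the ring from the nitrogen pair, N5 is joined to C4, C4 to C7, C7 to C9 by the double bond, C9 to C3, and C3 back to N6. Each nitrogen therefore holds one saturated carbon, and each of those two carbons stands next to one end of the ring's alkene.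

The substitution at these atoms differs from one side of the ring to the other. C4 is a stereocentre and bears a methyl group and one hydrogen. C7, its neighbour, bears one hydrogen. C3 is a methylene carbon with two hydrogens. Its neighbour C9 carries a dioxolane ring, a five-membered ring attached through its acetal carbon, the carbon that stands between the two ring oxygens. So the methyl group sits directly on a carbon that loses its bond to nitrogen, while the dioxolane ring sits one atom away from the other such carbon.

The drawn changes run as follows. C4-N5 breaks, and C3-N6 breaks. C4-C7 rises to a double bond, and C9-C3 rises to a double bond. C7-C9 drops to a single bond. N6-N5 rises to a triple bond, and the two nitrogen atoms leave as dinitrogen. The four carbons C4, C7, C9 and C3 remain as an open chain, and that chain is the diene of the product. In it C3 is a terminal methylene, C4 carries the methyl group, and C9 is an inner diene carbon that still bears the dioxolane ring. The bonds of the dioxolane ring itself stand outside the list of bonds that change.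

At B3LYP-D3(BJ)/def2-SVP in the gas phase: electronic energies, counted from the minimum at the reactant end of the path; a bond's progress is the share made of its change in Wiberg bond order between the path's two ends. The barrier comes to 8.8 kcal/mol, the reaction energy to -31.6 kcal/mol. The saddle point in numbers: C4-N5 1.86 Å (bond order 0.56) and C3-N6 1.80 Å (bond order 0.61). At the saddle point the two breaking bonds have come 38% of their way on the mean; its class, 274 steps computed alike, has a median of 38%, with eight of ten from 35% to 41%: this step lies inside that span. Of these steps the half with a reaction energy of -31.5 kcal/mol or under has its saddle points at a median of 38%, the other half at 39%: within a point of each other: in this class the two halves do not part; this step is of the more downhill half. Beside two other classes computed alike, from the most downhill on, each with its median reaction energy and the median of how far the bonds have come at its saddle points: this step's own class, 274 steps: -31.5 kcal/mol, 38%; 174 steps of the kind a 6 pi electrocyclic ring closure: -22.7 kcal/mol, 40%; 34 steps of the kind a [2+2] cycloreversion of a beta-lactam to an alkene and an isocyanate: +13.8 kcal/mol, 66%. In this step's class the bonds have come within 3 points of the class's median in eight of ten or more of the steps: so much to allow for on a next step of the class.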